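`C[C:3](C#N)=[N+:4]=[N-:7].COC(=O)[C:9]#[N:8]`

This step has two reaction energies to its name: how far apart are they, and which way?

Look at the ring of atoms in which the bonds change: C3, N4, N7, N8 and C9, as they stand in this reaction: `C[C:3](C#N)=[N+:4]=[N-:7].COC(=O)[C:9]#[N:8]>>COC(=O)[C:9]1=[N:8][N:7]=[N:4][C@@:3]1(C)C#N`. As drawn, from left to right, this step is a 1,3-dipolar cycloaddition of a diazo compound to a cyano group.

On the left stand two molecules. The diazo compound `C[C:3](C#N)=[N+:4]=[N-:7]` has C3 doubly bonded to N4, which bears the formal positive charge, and N4 doubly bonded to the terminal N7, which bears the formal negative charge. C3 also carries a methyl group and a cyano group. The partner `COC(=O)[C:9]#[N:8]` is a methyl ester whose carbonyl carbon is attached to C9, and C9 is triply bonded to N8. Of the two cyano groups on the left, the one that takes part is C9 and N8.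

On the right stands one molecule, `COC(=O)[C:9]1=[N:8][N:7]=[N:4][C@@:3]1(C)C#N`, with a five-membered ring of two carbon atoms and three nitrogen atoms. Two new bonds close that ring: C3-C9 forms between the diazo carbon and the cyano carbon, and N7-N8 forms between the terminal nitrogen and the cyano nitrogen. No bond breaks as drawn. C3-N4 drops to a single bond. C9-N8, a triple bond on the left, is a double bond on the right. The formal charges on N4 and N7 are gone from the drawing. C3 is a stereocentre on the right, drawn in one configuration.

Geometries, harmonic frequencies and energies are all computed at B3LYP-D3(BJ)/def2-SVP in the gas phase; for both reaction energies the reactant side's energy is taken off the product side's: a difference between the separate, relaxed molecules of the two sides; in this class two molecules become one. The correction of this step is +3.3 kcal/mol: its reaction energy is -8.2 kcal/mol in electronic energy and -4.9 kcal/mol with zero-point energy. Zero-point energy is what vibrations hold even at absolute zero; one molecule made from two has more vibrations than the two had together. Leaving the class aside and counting all 22,029 computed steps in which two molecules become one, none larger than 28 non-hydrogen atoms, the middle one of the corrections is +4.5 kcal/mol; four in five stay between +3.4 kcal/mol and +5.6 kcal/mol; where no class is known, add 4.5 kcal/mol to the electronic reaction energy and keep a margin of 1.1 kcal/mol. That count is mostly of cycloadditions, though, and a whole class of any kind can lie outside its margin. Set apart as this class, 63 counted steps show a median correction of +4.0 kcal/mol, with +3.2 kcal/mol to +4.6 kcal/mol for four in five; the step told here stands inside that range. The reaction energy with zero-point energy of a further step of this class is estimated by its electronic reaction energy plus 4.0 kcal/mol, the margin being 0.8 kcal/mol, that range's farthest reach from its median; it is the correction's spread that the margin measures: how accurate the reaction energy is at this level is another matter. This step by the coarser rule: -3.7 kcal/mol, against -4.9 kcal/mol from the calculation, a gap of 1.2 kcal/mol, outside that rule's margin of 1.1 kcal/mol. With the class known, -8.2 kcal/mol plus 4.0 kcal/mol comes to -4.2 kcal/mol, which leaves 0.7 kcal/mol to the computed -4.9 kcal/mol, inside the class's margin of 0.8 kcal/mol; of the two the class's rule lands nearer.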